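On seeing the two structures, the forecaster thought of a sigmatropic shift of the Claisen type running through a chair of six atoms. Let us put the molecule on the board, `CO[C:7](=[CH2:3])[O:4][CH2:6]/[CH:8]=[CH:9]/C(N)=O`, and next to it what it becomes, `CO[C:7]([CH2:3][C@H:9](C(N)=O)[CH:8]=[CH2:6])=[O:4]`. Reading the drawings, C3-C9 forms and O4-C6 breaks. C7-O4 rises to a double bond and C3-C7 drops to a single bond. On the allyl side C6-C8 rises to a double bond and C8-C9 drops to a single bond. C7 carries a methoxy group and C9 carries the amide group.

Now the reasoning from the structures alone. The forecaster reasoned that the methoxy group on C7 would make the vinyl fragment rich in electrons. It reasoned further that this group would stabilise positive charge on the oxygen-bearing fragment as the carbon-oxygen bond loosens, so the barrier should come out well below that of an unsubstituted allyl vinyl ether; the premise about charge is mistaken, since in a Claisen shift that fragment becomes enolate-like and partly negative. The forecaster mistook C9 for the electrophilic end of the double bond, which in this unsaturated amide is C8, arguing that the amide would draw electron density away from C9, so that C9 should pair well with a nucleophilic C3. That pairing was expected to help the bond-forming side, to bring the barrier down somewhat further, and to tighten the forming bond slightly. For the geometry the forecaster pictured a fairly synchronous chair. Weighing the expected release of energy against its guessed distances, the forecaster concluded that the transition state would sit midway, that is, central.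

We turn to the optimised saddle point, and we take geometry before energy. The reacting atoms C3, C7, O4, C6, C8 and C9 make a ring of six atoms in a chair, with the amide carbonyl group s-cis to the reacting C8-C9 double bond. For the new carbon-carbon contact the optimised structure has a C3-C9 distance of 2.47 Å at the transition state, against a C3-C9 distance of 1.53 Å at the product end of the path. On that length, the blind forecast of 2.25 Å for C3-C9 at the transition state came out 0.22 Å too short. Across the ring, the carbon-oxygen bond starts from an O4-C6 distance of 1.44 Å at the reactant end of the path, and at the saddle point we find an O4-C6 distance of 1.87 Å at the transition state. The forecast of 2.00 Å for O4-C6 came out 0.13 Å too long, which counts as a hit.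

How far along are the two bonds in electronic terms? A word on conventions here: the bond orders are of Wiberg's kind, in the IAO basis and the charges are IAO charges, at B3LYP-D3(BJ)/def2-SVP. In the calculation, C3-C9 has covered 24% of the way to its product bond order at the transition state, and O4-C6 has covered 48% of the way to its product bond order. By this measure the step is less synchronous than the forecaster pictured, with the breaking bond ahead. The four bonds that only shift their order show a bond order of 1.32 for C7-O4, a bond order of 1.33 for C6-C8 and a bond order of 1.49 for C3-C7, and the ring is completed by a bond order of 1.56 for C8-C9. Looking at the pair that forms and breaks, on average the two forming and breaking bonds stand at 36% of their change in bond order. As to where the saddle point lies along the path, the blind forecast that the transition state would be central does not hold: the transition state is early.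

What remains is the height of the climb. For the energies, barriers are counted from the reactant at its lowest located minimum; unless something else is named they are given in electronic energy, in the gas phase, at ωB97M-V/def2-TZVP//B3LYP-D3(BJ)/def2-SVP. The overall change from one side to the other is a reaction energy in electronic energy between the separate, relaxed molecules of the two sides at ωB97M-V/def2-TZVP//B3LYP-D3(BJ)/def2-SVP in the gas phase that comes to -35.1 kcal/mol. To reach the chair, the molecule has to pass a barrier of 26.0 kcal/mol in electronic energy above the reactant at its lowest located minimum at ωB97M-V/def2-TZVP//B3LYP-D3(BJ)/def2-SVP in the gas phase. Against this value, the blind forecast of 21.0 kcal/mol for the barrier in electronic energy above the reactant at its lowest located minimum at ωB97M-V/def2-TZVP//B3LYP-D3(BJ)/def2-SVP in the gas phase came out 5.0 kcal/mol too low.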